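Which groups sit at the reacting atoms of `[CH:9]#[N+:1][CH2-:4].c1coc([C:2]#[CH:3])c1>>c1coc([C:2]2=[CH:3][CH2:4][N:1]=[CH:9]2)c1`? Two molecules stand on the left. In the first, C9 carries one hydrogen and is triply bonded to N1, which bears the formal positive charge; N1 is singly bonded to C4, a methylene end with the formal negative charge. In the second, a terminal alkyne, C3 carries one hydrogen and C2 carries a furan ring, attached through the ring carbon next to the oxygen.

As drawn, from left to right, this step is a 1,3-dipolar cycloaddition of a nitrile ylide to an alkyne.

Which bonds are new? The two ends of the chain C9, N1, C4 each take one alkyne carbon: C9-C2 forms and C4-C3 forms.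

What does the product hold? A new five-membered ring of C2, C3, C4, N1 and C9, without formal charges. C2-C3 is a double bond in this ring, and so is the bond between C9 and N1. C2 now bears the furan ring and C9; C3 bears its hydrogen and C4; C9 bears its hydrogen and C2.

The geometries come from B3LYP-D3(BJ)/def2-SVP; the barriers, electronic energies in the gas phase, count from the separated molecules. At B3LYP-D3(BJ)/def2-SVP this step's barrier is 5.0 kcal/mol, at ωB97M-V/def2-TZVP 7.3 kcal/mol: a move by +2.3 kcal/mol. Among the 143 steps of its class computed alike the median move is +2.8 kcal/mol; between +2.2 kcal/mol and +3.5 kcal/mol lie eight of ten: this step lies inside that span. With the median of the class added, the barrier at B3LYP-D3(BJ)/def2-SVP met the one at ωB97M-V/def2-TZVP within 0.7 kcal/mol in eight of ten or more of the counted steps; the same sum and allowance serve for a next step computed alike. Left as it stands, this step's 5.0 kcal/mol at B3LYP-D3(BJ)/def2-SVP lies 2.3 kcal/mol from its barrier at ωB97M-V/def2-TZVP; with the median added the sum reads 7.8 kcal/mol and misses by 0.5 kcal/mol: within the allowance. The 143 steps counted do not include this step.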